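Student: In this cycloaddition, which atom's charge changes most on the way to the transition state: is it the central nitrogen of nitrous oxide?

Tutor: Here is the reaction as drawn: `[N-:8]=[N+:1]=[O:2].CC(C)OC(=O)[CH:7]=[CH2:9]>>CC(C)OC(=O)[C@H:7]1[O:2][N:1]=[N:8][CH2:9]1`. One partner is nitrous oxide, a chain of three atoms; the other is isopropyl acrylate, a vinyl group attached to an ester carbonyl. A ring of five atoms closes, and the bonds that form are O2-C7 and N8-C9.

In the calculation, the reactant end of the path is one complex in which the two partners lie side by side.

Atom by atom, the IAO charge, at B3LYP-D3(BJ)/def2-SVP, in e at the reactant end of the path, then at the transition state, then at the product end: O2 -0.30, -0.27, -0.28; N1 0.48, 0.30, 0.09; N8 -0.17, -0.15, -0.12; C7 -0.18, -0.13, 0.01; C9 -0.24, -0.24, -0.19.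

N1 is the middle atom of nitrous oxide, drawn with a formal positive charge between the terminal nitrogen and the oxygen, and on the way to the transition state N1 has become more negative by 0.18 e: the largest such shift among the labelled atoms. Most of the shift in charge on the labelled atoms comes after the transition state.

Bond by bond, the Wiberg order (IAO basis, at B3LYP-D3(BJ)/def2-SVP) at the reactant end of the path, the transition state, the product end: O2-C7 0.00, 0.32, 0.93; N8-C9 0.00, 0.50, 0.99; O2-N1 1.53, 1.41, 1.00; C7-C9 1.92, 1.44, 0.99; N8-N1 2.38, 2.07, 1.96.

N8-C9 joins the terminal nitrogen to the methylene end of the vinyl group, whereas O2-C7 joins the oxygen to the alkene carbon next to the ester carbonyl; of the bonds that form or break, N8-C9, which forms, has come furthest at the transition state, 50% of its change in bond order, and O2-C7, which forms, least, 34%. Added up over the changing bonds that end at one atom, the Wiberg orders at the reactant end of the path, at the transition state and at the product end come to: N1 (O2-N1 and N8-N1): 3.91, 3.48, 2.96, at the transition state neither lowest nor highest by as much as 0.10.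

For the ring closure of nitrous oxide onto the acrylate double bond the calculation gives a barrier in electronic energy above the separated molecules at ωB97M-V/def2-TZVP//B3LYP-D3(BJ)/def2-SVP in the gas phase that comes to 28.1 kcal/mol.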